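`C/[CH:5]=[C:8](\Cl)C(=[OH+])[CH:6]=[CH2:1]`

The bonds to be made and broken lie among the labelled atoms C1, C5, C6 and C8 of the step `C/[CH:5]=[C:8](\Cl)C(=[OH+])[CH:6]=[CH2:1]>>C[C@H:5]1[CH2:1][CH+:6]C(O)=[C:8]1Cl`. The step drawn here, read from left to right, is a Nazarov cyclisation. The reactant `[CH2:1]=[CH:6]C(=[OH+])/[C:8](Cl)=[CH:5]/C` has a backbone of five carbons in an open chain: C1, C6, an unlabelled carbon, C8 and C5, with a methyl group attached to C5. The unlabelled carbon at the middle of the chain bears the oxygen, drawn with a double bond to it. That oxygen carries one hydrogen and the formal positive charge of the molecule. On either side of this carbon stands a carbon-carbon double bond, C1-C6 on one side and C8-C5 on the other. C1 is a methylene end with two hydrogens, and C6 bears one hydrogen. C8 bears the chlorine and no hydrogen, while C5 bears one hydrogen and the methyl group. The methyl group and the chlorine are drawn on the same side of C8-C5. The two atoms to be joined are the chain ends, C1 and C5. C1-C5 forms. C1-C6 drops to a single bond, and C8-C5 drops to a single bond. No bond breaks outright. In the product `C[C@H:5]1[CH2:1][CH+:6]C(O)=[C:8]1Cl`, the new bond closes a five-membered carbocycle. C5 is now a stereocentre, drawn with one configuration and bearing its hydrogen and methyl group, and C1 is a ring methylene. C6 bears one hydrogen and the formal positive charge. The oxygen is a neutral hydroxyl group, and its carbon has a double bond to C8, which bears the chlorine. Counted from the reactant at its lowest located minimum; in this class one molecule passes through the saddle point; all at B3LYP-D3(BJ)/def2-SVP in the gas phase, the geometries and harmonic frequencies too. Zero-point energy is what a molecule's vibrations keep at absolute zero; a barrier takes in its change from starting point to saddle point. A correction of -0.4 kcal/mol leads from 21.9 kcal/mol in electronic energy to 21.5 kcal/mol with zero-point energy. In the 133 reactions counted for this class the median correction is -0.8 kcal/mol, four in five from -1.0 kcal/mol to -0.5 kcal/mol. Among these reactions a correction of -0.8 kcal/mol brought the electronic barrier to the one with zero-point energy, within a margin of 0.3 kcal/mol, in at least four cases in five. For this reaction the median correction gives 21.1 kcal/mol, the computed barrier 21.5 kcal/mol: a gap of 0.4 kcal/mol, outside the margin.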